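`C[CH:5](C)[CH:8]=O.N[CH:6]=[O:4]`

Notes to self on the four-centre formyl transfer. The forecaster thought first of a carbon-carbon sigma bond adding across a carbon-oxygen double bond. It reasoned that all the changes would have to go through one cyclic arrangement of C5, C8, O4 and C6. The forecaster argued that such an arrangement should offer poor orbital overlap, since the bond to be broken was thought to be nothing but a plain sigma bond. It reasoned further that the nitrogen lone pair next to C6 should push electron density into the carbonyl group, so that C6 would be a poor acceptor for the incoming alkyl carbon. Some relief was expected from the migrating formyl group: the forecaster judged that an acyl carbon should tolerate partial bonding to two partners, and that O4 should be a reasonable nucleophile toward it. Even so, the barrier was expected to exceed that of a pericyclic process with six electrons in a ring. On where the saddle point would sit, the forecaster assumed that breaking and making were coupled and that the overall energy change would be small, so the transition state should be central. The forecaster reasoned that oxygen attack on the acyl carbon would be the easier partial event. From that it inferred that the C8-O4 contact should be tighter than the C5-C6 contact at the saddle point.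

Before the numbers, the bookkeeping from the drawn structures. The reaction is `C[CH:5](C)[CH:8]=O.N[CH:6]=[O:4]>>C[CH:5](C)[CH:6](N)[O:4][CH:8]=O`, and partner A is `C[CH:5](C)[CH:8]=O`, which bears C5 and C8, and partner B is `N[CH:6]=[O:4]`, which bears O4 and C6. C5 carries two methyl groups and the formyl carbon C8. C6 carries the amino group and is doubly bonded to O4. In the product, C5-C6 forms, C8-O4 forms and C5-C8 breaks, while C6-O4 drops to a single bond. The reacting atoms make a ring of four atoms at the transition state.

Geometry comes next. The optimised saddle point has a single imaginary frequency of 563i cm-1, and it shows a C5-C6 distance of 2.30 Å at the transition state. On that carbon-carbon contact, the forecast of 2.15 Å for C5-C6 came out 0.15 Å too short, which counts as a hit. The acyl-oxygen contact is next: the structure has a C8-O4 distance of 1.56 Å. The forecast of 1.95 Å for C8-O4 came out 0.39 Å too long. For reference, the breaking bond goes from a C5-C8 distance of 1.52 Å at the reactant end of the path to a C5-C8 distance of 2.15 Å at the transition state.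

How far has each bond come? A convention to fix beforehand: by bond order is meant the Wiberg bond order in the IAO basis, by charge the IAO charge, at B3LYP-D3(BJ)/def2-SVP. With that, C5-C6 has covered 28% of the way to its product bond order at the transition state, and C8-O4 has covered 57% of the way to its product bond order. For the breaking bond, C5-C8 has covered 61% of the way to its product bond order. The carbonyl bond of partner B appears as C6-O4 with a bond order of 1.19. Over the set, on average the three forming and breaking bonds stand at 49% of their change in bond order. Regarding the place of the saddle point on the path, the blind forecast that the transition state would be central holds: the transition state is central.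

A note on electron flow between the two molecules: the gap from the HOMO of partner B to the LUMO of partner A at B3LYP-D3(BJ)/def2-SVP, 6.3 eV, is smaller than the gap from the HOMO of partner A to the LUMO of partner B at B3LYP-D3(BJ)/def2-SVP, 7.7 eV, and partner A has taken up 0.17 e of charge at the transition state.

Finally the energy. Convention for these notes: unless something else is named, an energy here is an electronic energy at ωB97M-V/def2-TZVP on geometries from B3LYP-D3(BJ)/def2-SVP in the gas phase, and a barrier is counted from the separated molecules. The climb through the four-atom ring comes out as a barrier in electronic energy above the separated molecules at ωB97M-V/def2-TZVP//B3LYP-D3(BJ)/def2-SVP in the gas phase that comes to 68.3 kcal/mol. Set against this, the blind forecast of 52.0 kcal/mol for the barrier in electronic energy above the separated molecules at ωB97M-V/def2-TZVP//B3LYP-D3(BJ)/def2-SVP in the gas phase came out 16.3 kcal/mol too low.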